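You ask: in this sulfoxide, how high is the barrier for pulling off a methyl hydrogen, and how high for the methylene hydrogen beside the ring?

Let us begin with what the drawing tells us. The molecule is `C[S@@](=O)C(C)(C)CC1CC1`. Its sulfur carries a methyl group, an oxygen and a quaternary carbon. That carbon in turn carries two methyl groups and a methylene group, and the methylene group leads on to a cyclopropane ring. Now look at the hydrogens one carbon away from the sulfur-bearing carbon: those of the two methyl groups and those of the methylene group. The oxygen on sulfur takes one of these hydrogens on each path, and that is your fork.

Take the methylene hydrogen path, drawn with its labels as `C[S@@:3](=[O:4])[C:5](C)(C)[CH2:1]C1CC1>>C[S:3][OH:4].C[C:5](C)=[CH:1]C1CC1`. Here S3 is the sulfur, O4 its oxygen, C5 the quaternary carbon, C1 the methylene carbon and H1 the hydrogen that moves. The H1-O4 bond forms, the H1-C1 bond breaks and the C5-S3 bond breaks. C1-C5 rises to a double bond, and S3-O4 drops to a single bond. Out come `CSO`, which keeps the sulfur, the oxygen and the moved hydrogen, and the alkene `CC(C)=CC1CC1`, whose double bond stands right next to the ring.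

Now the methyl hydrogen path, `C[S@:3](=[O:4])[C:5](C)(CC1CC1)[CH3:8]>>C[S:3][OH:4].C[C:5](CC1CC1)=[CH2:8]`. The sulfoxide is drawn here as the mirror image of the one above, but either enantiomer can take either path. S3, O4 and C5 keep their labels, while C8 is one of the two methyl carbons on C5 and H8 is the hydrogen that moves. The H8-O4 bond forms, the H8-C8 bond breaks and the C5-S3 bond breaks. C8-C5 rises to a double bond, and S3-O4 drops to a single bond. Again `CSO` leaves, this time beside the alkene `[CH2:8]=[C:5](C)CC1CC1`, where the double bond stands at a terminal methylene end and one carbon separates it from the ring. Each path forms one bond and breaks two, and the paths differ in the carbon that gives up its hydrogen, C1 or C8.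

From the structures alone, one could expect two effects to pull against each other. The forecaster reasoned that the cyclopropane ring on C1 should ease the methylene path. The forecaster expected a penalty on the other side: the cyclic transition state should swing the ring on C1 against a methyl group on C5 and against the sulfoxide fragment. The forecaster judged that this penalty would outweigh the help from the ring. The forecaster expected that the methyl hydrogen path would have the lower barrier.

Energies are given in electronic energy at ωB97M-V/def2-TZVP//B3LYP-D3(BJ)/def2-SVP in the gas phase and a barrier is counted from the reactant at its lowest located minimum, unless something else is named. The blind forecast that the methyl hydrogen path would have the lower barrier does not hold: the barrier in electronic energy above the reactant at its lowest located minimum at ωB97M-V/def2-TZVP//B3LYP-D3(BJ)/def2-SVP in the gas phase on the methyl hydrogen path, 35.5 kcal/mol, and that on the methylene hydrogen path, 35.0 kcal/mol, are about the same.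

Now walk along each path to its transition state, with the changing bonds in view. The bond orders are of Wiberg's kind, in the IAO basis, at B3LYP-D3(BJ)/def2-SVP. On the methylene hydrogen path the optimised structure has H1-O4 at 1.30 Å and H1-C1 at 1.31 Å and C5-S3 at 2.53 Å at the transition state of the methylene hydrogen path. As for progress, H1-C1 and H1-O4 are about equally far along at the transition state of the methylene hydrogen path. The methyl hydrogen path, traced in the same way, has H8-O4 at 1.30 Å and H8-C8 at 1.32 Å and C5-S3 at 2.51 Å at the transition state of the methyl hydrogen path. There too, H8-C8 and H8-O4 are about equally far along at the transition state of the methyl hydrogen path.

Set the two heights side by side: the barrier in electronic energy above the reactant at its lowest located minimum at ωB97M-V/def2-TZVP//B3LYP-D3(BJ)/def2-SVP in the gas phase of the methylene hydrogen path and that of the methyl hydrogen path lie 0.5 kcal/mol apart, which counts as about the same. With that gap in hand, the methylene hydrogen path and the methyl hydrogen path lie too close to name a winner.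

Where along the path do the saddle points stand? The transition state is central in both paths. Comparing the two structures as a whole, the two paths are about the same in the C5-S3 distance, the mean share of their change in bond order that the three forming and breaking bonds have made and the synchronicity, all at the transition state.

A second pair of barriers belongs beside these: the barrier in electronic energy above the reactant at its lowest located minimum at B3LYP-D3(BJ)/def2-SVP in the gas phase on the methyl hydrogen path, 23.9 kcal/mol, is higher than that on the methylene hydrogen path, 22.1 kcal/mol. Then come the separated products: the reaction energy in electronic energy between the separate, relaxed molecules of the two sides at ωB97M-V/def2-TZVP//B3LYP-D3(BJ)/def2-SVP in the gas phase on the methylene hydrogen path, 17.6 kcal/mol, is lower than that on the methyl hydrogen path, 19.3 kcal/mol.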